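The forecaster had before it only the drawn structures, the list of bonds that change, and the level and medium of the calculation to come; no energy, length or bond order was in view. The reactant is `C[C:9](=O)[O:6][C:3](=O)[OH:7]`, in which the acetyl carbon C9 is joined through the bridging oxygen O6 to the carbon C3, and C3 carries the hydroxyl oxygen O7. The products are `C[C:9](=O)[OH:7]` and `O=[C:3]=[O:6]`. Read off the drawing, C9-O7 forms, C9-O6 breaks and C3-O7 breaks. O6 stays on C3 and O7 keeps its hydrogen, so the reacting atoms C9, O6, C3 and O7 close a ring of four atoms with the hydrogen outside it.

The forecaster reasoned that a ring this small would be costly, since the incoming oxygen should reach the acyl carbon at a poor angle while the leaving bond is stretched in the same ring. It reasoned that the acetyl carbonyl group could take up the incoming oxygen and so ease the exchange somewhat. The release of carbon dioxide was expected to make the step run with a gain in energy, and the forecaster thought that this should pull the barrier down. The methyl group was expected to matter little either way. On geometry, the forecaster argued that the three bond changes should run jointly and that the transition state should therefore lie midway along the path. The bridging bond was expected to be stretched but not yet severed. The forecaster thought that bond formation at the acyl carbon would trail the cleavage slightly, so that the new bond should be the longer of the two.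

Turning to the saddle point itself, the calculation gives C9-O7 at 1.78 Å and C9-O6 at 1.92 Å and C3-O7 at 1.59 Å at the transition state, with a single imaginary frequency of 497i cm-1. The guess that the new bond C9-O7 would be longer than the bridging bond C9-O6 does not hold. For how far each bond has come, a convention is needed: the bond orders are of Wiberg's kind, in the IAO basis and the charges are IAO charges, at B3LYP-D3(BJ)/def2-SVP. At the acyl carbon, C9-O7 has made 41% of its change in bond order at the transition state, while C9-O6 has made 68% of its change in bond order. For the ring as a whole, the three forming and breaking bonds have made 51% of their change in bond order on average.

The energies need their convention as well: unless something else is named, an energy here is an electronic energy at M06-2X/def2-TZVP on geometries from B3LYP-D3(BJ)/def2-SVP in the gas phase, and a barrier is counted from the minimum at the reactant end of the path. For the climb the calculation gives a barrier of 40.7 kcal/mol in electronic energy above the minimum at the reactant end of the path at M06-2X/def2-TZVP//B3LYP-D3(BJ)/def2-SVP in the gas phase. Across the whole step it gives a reaction energy of -14.7 kcal/mol in electronic energy between the minima at the two ends of the path at M06-2X/def2-TZVP//B3LYP-D3(BJ)/def2-SVP in the gas phase.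

The verdicts can now be taken item by item. On the height of the climb, the blind forecast of 36.0 kcal/mol for the barrier in electronic energy above the minimum at the reactant end of the path at M06-2X/def2-TZVP//B3LYP-D3(BJ)/def2-SVP in the gas phase came out 4.7 kcal/mol too low. On the place of the saddle point along the path, the blind forecast that the transition state would be central holds: the transition state is central. For the new bond at the acyl carbon, the blind forecast of 1.90 Å for C9-O7 at the transition state came out 0.12 Å too long, which counts as a hit. For the bridging bond, the forecast of 1.80 Å for C9-O6 came out 0.12 Å too short, which counts as a hit.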